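Which atoms form the ring in which the bonds change? Apart from the hydrogen that moves, they carry their labels in the reaction as drawn: `[H]/[N:2]=[C:1](\C)N[CH:8]([NH2:9])[CH3:5]>>[H]/[N:9]=[CH:8]/N[C:1](C)([NH2:2])[CH3:5]`. What changes in this step is this: a carbon-carbon bond forms, a hydrogen-nitrogen bond forms, a carbon-carbon bond breaks, a hydrogen-nitrogen bond breaks, a carbon-nitrogen single bond becomes a double bond and a carbon-nitrogen double bond becomes a single bond; the class of this step holds steps that start from one molecule, taken from two public data sets and computed anew, that share one pattern of such changes with it. Of a structure only the changing bonds, and which of them have an atom in common, decide on membership; 10 non-hydrogen atoms is the largest member's size.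

What is the reactant? It is an amidine with a saturated carbon on one of its nitrogens. C1 carries a methyl group and a double bond to N2, which bears one hydrogen. An unlabelled nitrogen with one hydrogen joins C1 to C8. C8 carries one hydrogen, the methyl group of C5 and the amino group of N9, and one of the two hydrogens on N9 is H9.

Which atoms make up the ring? At the saddle point the reacting atoms form a ring of six: C1, N2, H9, N9, C8 and C5. The unlabelled nitrogen stands outside that ring.

Which bonds change between these atoms? Between the carbons, C8-C5 breaks and C5-C1 forms. Between the nitrogens, N9-H9 breaks and N2-H9 forms. C8-N9 rises to a double bond, and C1-N2 drops to a single bond.

What is new in the product? It is again an amidine, now with one hydrogen on C8 and one on N9. C1 now bears two methyl groups and the amino group of N2.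

Both barriers count from the minimum at the reactant end of the path, at B3LYP-D3(BJ)/def2-SVP, with geometries and harmonic frequencies of that level, as an ideal gas at 298.15 K and 1 atm; in this class one molecule passes through the saddle point. To reach a free energy of activation the electronic barrier is corrected for zero-point energy, for thermal enthalpy and, through minus the temperature times its change, for entropy. The electronic barrier of this step, 81.5 kcal/mol, becomes 78.4 kcal/mol in free energy: the correction amounts to -3.1 kcal/mol. Counted over 39 of the class's steps, the correction has a median of -3.1 kcal/mol; the middle four fifths reach from -4.5 kcal/mol to -2.0 kcal/mol; the step told here lies inside that range. Taking 3.1 kcal/mol off the electronic barrier of each of these steps gave the one in free energy to within 1.4 kcal/mol in at least four cases in five: the margin to keep. Checked on this step itself: 78.4 kcal/mol from the rule, 78.4 kcal/mol from the calculation, a distance of 0.0 kcal/mol, inside the margin.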